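Which groups sit on the reacting atoms, and what do the two sides look like? The drawing holds both answers: `F[C:7]F.COC(OC)[CH:6]=[C:8](C)C>>COC(OC)[C@H:6]1[C:7](F)(F)[C:8]1(C)C`.

The step drawn here, read from left to right, is an addition of a singlet carbene to an alkene (cyclopropanation).

What is the carbene partner? It is difluorocarbene: C7 is drawn with two bonds, both to fluorine, and with no formal charge.

What is the alkene partner? Its carbon-carbon double bond lies between C6 and C8. C6 bears one hydrogen and a dimethoxymethyl group, an acetal carbon with two methoxy groups on it. C8 bears two methyl groups. The alkene carbons therefore carry three groups other than hydrogen, one on one end and two on the other, and the two methoxy groups stand one atom away from the double bond.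

Which bonds change? Two bonds form, C7-C6 and C7-C8, and each new bond joins the carbene carbon to one alkene carbon. C6-C8 drops to a single bond. No bond breaks as drawn.

What stands on the product side? One molecule, holding every atom of both reactants, with a three-membered ring made of carbon atoms alone.

Is a configuration drawn? C6 is the one stereocentre of the product, and the drawing gives it a single defined configuration.

The two reaction energies told here are taken between the separate, relaxed molecules of the two sides, as the product side's energy less the reactant side's; throughout this class two molecules become one; everything here is at B3LYP-D3(BJ)/def2-SVP in the gas phase, the geometries and harmonic frequencies too; each species counts as an ideal gas at 1 atm, 298.15 K.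

For this step the calculation gives a reaction energy of -56.2 kcal/mol in electronic energy and of -38.9 kcal/mol in free energy: its correction is +17.3 kcal/mol.

The entropy term alone comes to +14.1 kcal/mol: the product is one molecule where two moved and turned freely, and that motion is now vibration; the remaining +3.2 kcal/mol of the correction comes from zero-point energy and thermal enthalpy.

Over 22,021 computed steps of every class in which two molecules become one (up to 28 non-hydrogen atoms), the corrections have their median at +18.1 kcal/mol; +16.1 kcal/mol to +19.7 kcal/mol holds four in five; for a step whose class is not counted, that gives: electronic reaction energy plus 18.1 kcal/mol, margin 2.0 kcal/mol. That margin comes from the classes counted, most of them cycloadditions, and does not hold for every class: many steps that join two molecules add only about 15 kcal/mol.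

Counting this class alone, 134 steps give a median correction of +16.7 kcal/mol, four in five between +16.1 kcal/mol and +17.2 kcal/mol; the step told here stands over that range.

The reaction energy in free energy of a further step of this class is estimated by its electronic reaction energy plus 16.7 kcal/mol, the margin being 0.6 kcal/mol, that range's farthest reach from its median; the two margins come from how far the corrections scatter; the error of the level itself is in neither.

Worked on this step, the rule by the count of molecules gives -38.1 kcal/mol; computed: -38.9 kcal/mol; 0.8 kcal/mol apart, inside the count's margin of 2.0 kcal/mol.

By the class's rule the estimate is -56.2 kcal/mol plus 16.7 kcal/mol, or -39.5 kcal/mol: a gap of 0.6 kcal/mol to the computed -38.9 kcal/mol, inside that rule's margin of 0.6 kcal/mol; of the two the class's rule lands nearer; since the class's margin is the longer side of the class's range, a step beyond the end nearer the median can still lie inside that margin.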